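The left side of `FC(F)(F)[C:1]([CH:5]=[CH2:7])=[O:2].C1[CH:6]=[CH:4]1>>FC(F)(F)[C:1]1=[CH:5][CH2:7][C@@H:6]2C[C@@H:4]2[O:2]1` holds two molecules, and the groups at their reacting atoms can be read straight off the drawing. In the ketone `[CH2:7]=[CH:5][C:1](=[O:2])C(F)(F)F`, the carbonyl carbon C1 carries a trifluoromethyl group and the oxygen O2. Its third neighbour is C5, which bears one hydrogen and is double-bonded to C7, a methylene end. In cyclopropene, `[CH:4]1=[CH:6]C1`, C6 and C4 are the two double-bonded ring carbons, each with one hydrogen, and a methylene group bridges them to close a three-membered ring. The step drawn here, read from left to right, is a hetero-Diels-Alder reaction of a heterodiene with an alkene. The heterodiene is the chain O2, C1, C5, C7, and the alkene is the pair C6 and C4. The right side is one molecule, `FC(F)(F)[C:1]1=[CH:5][CH2:7][C@@H:6]2C[C@@H:4]2[O:2]1`. Two new bonds stand in it: C7-C6 forms, and O2-C4 forms. Three double bonds are gone: C1-O2 drops to a single bond, C7-C5 drops to a single bond, and C6-C4 drops to a single bond. C5-C1 rises to a double bond, and the trifluoromethyl group sits on its C1 end. O2 is now a ring oxygen between C1 and C4, and C7 a ring methylene between C5 and C6. The product has a six-membered ring with one oxygen in it, sharing an edge with a three-membered ring. C6 and C4 form that edge, and both are drawn as stereocentres. Reaction energies are differences between the separate, relaxed molecules of the two sides; the comparison is of electronic energies in the gas phase; one set of geometries, optimised at B3LYP-D3(BJ)/def2-SVP, serves both levels. The reaction energy of this step is -60.5 kcal/mol at B3LYP-D3(BJ)/def2-SVP, -53.8 kcal/mol at B3LYP-D3(BJ)/def2-TZVP; the shift is +6.7 kcal/mol. For this class (174 counted steps), the same change of level shifts the reaction energy by +7.1 kcal/mol in the median, by +6.6 kcal/mol to +7.9 kcal/mol in eight of ten; this step, one of those counted, lies inside that span. On a further step of the class, the reaction energy at B3LYP-D3(BJ)/def2-TZVP is estimated as the one at B3LYP-D3(BJ)/def2-SVP plus 7.1 kcal/mol, usually to within 0.8 kcal/mol, that span's farthest reach from its median; that margin is on the change of level alone. For this step the rule yields -60.5 kcal/mol plus 7.1 kcal/mol, that is -53.4 kcal/mol, where B3LYP-D3(BJ)/def2-TZVP gives -53.8 kcal/mol, 0.4 kcal/mol away, inside the margin.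

How often such an estimate holds was counted on some computed cases of the class; for further cases it may hold less often.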